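What has to be known first is where the groups stand. `C[C@@H:3]1[O:7][C:5](=O)[CH2:6][CH:8]=[C:2]1c1ccc(Cl)cc1` is a six-membered lactone, and its ring runs C3, O7, C5, C6, C8, C2. C3 carries a methyl group and a hydrogen, and it is the one stereocentre of the molecule. C2 carries a chlorophenyl group, called the aryl group from here on, and a double bond joins it to C8. C5 is the carbonyl carbon, and C6 is a methylene group lying between C5 and C8.

Which bonds must change? C6-C5 breaks and C3-O7 breaks, which releases carbon dioxide. O7-C5 gains double-bond character. C6-C8 rises to a double bond, C2-C3 rises to a double bond and C8-C2 drops to a single bond. C6 ends as the methylene end of a diene, and C3 ends as an alkene carbon bearing the methyl group.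

Is there only one way to do this? Two products can be drawn: `[CH2:6]=[CH:8]/[C:2](=[CH:3]\C)c1ccc(Cl)cc1`, the E-alkene, and `[CH2:6]=[CH:8]/[C:2](=[CH:3]/C)c1ccc(Cl)cc1`, the Z-alkene. Both paths break the same two bonds. They part at the double bond between C2 and C3, where the methyl group ends trans to the aryl group in the E-alkene and cis to it in the Z-alkene. What the drawing cannot say is how high each saddle point lies, or how far each bond has moved there.

The forecaster reasoned that the decisive contact would lie at the forming C2-C3 double bond. It expected the aryl group to stay roughly coplanar with the forming diene for conjugation. A methyl group turned toward the aryl group would eclipse it across that bond, and this would force the ring to twist or the methyl to bend. The forecaster argued that either change would cost energy. The other orientation would bring the methyl near a hydrogen on C6, and the forecaster judged that contact milder. The forecaster reasoned that the preferred conformer of the reactant would lead to the E-alkene path without a ring flip. The forecaster expected that the E-alkene path would have the lower barrier, and it judged that the gap would stem from a methyl-aryl repulsion only partly developed at the saddle point.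

What follows is electronic energy at ωB97M-V/def2-TZVP on geometries from B3LYP-D3(BJ)/def2-SVP in the gas phase wherever nothing else is named, with each barrier counted from the reactant at its lowest located minimum. On the order of the two paths, the blind forecast that the E-alkene path would have the lower barrier does not hold: the barrier in electronic energy above the reactant at its lowest located minimum at ωB97M-V/def2-TZVP//B3LYP-D3(BJ)/def2-SVP in the gas phase on the Z-alkene path, 42.6 kcal/mol, is lower than that on the E-alkene path, 50.6 kcal/mol. As to the size of the gap, the blind forecast of 2.5 kcal/mol for the gap by which the E-alkene path would lie below the other, both barriers taken in electronic energy above the reactant at its lowest located minimum at ωB97M-V/def2-TZVP//B3LYP-D3(BJ)/def2-SVP in the gas phase, came out 10.5 kcal/mol too large.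

What, then, does the calculation say of the fork itself? The Z-alkene path is favoured over the E-alkene path, of the paths computed, and the barrier in electronic energy above the reactant at its lowest located minimum at ωB97M-V/def2-TZVP//B3LYP-D3(BJ)/def2-SVP in the gas phase of the E-alkene path lies 8.0 kcal/mol above that of the Z-alkene path.

Energies alone leave the saddle points unseen, so the next question is what each one looks like. One convention comes into play here: the bond orders are of Wiberg's kind, in the IAO basis, at B3LYP-D3(BJ)/def2-SVP. The optimised structure on the one path has 1.76 Å for C6-C5 and 2.21 Å for C3-O7 at the Z-alkene transition state. At the Z-alkene transition state, C3-O7 is further along than C6-C5. The rival saddle point has 1.81 Å for C6-C5 and 2.21 Å for C3-O7 at the E-alkene transition state. C3-O7 is further along than C6-C5 at the E-alkene transition state.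

Where do the two paths stand between reactant and products? The transition state is central in both paths. Do the two structures part anywhere? The two paths are about the same in the C3-O7 distance, the mean share of their change in bond order that the two breaking bonds have made and the synchronicity, all at the transition state. The bond left to compare is the other breaking one: C6-C5 at the E-alkene transition state, 1.81 Å, is longer than that bond at the Z-alkene transition state, 1.76 Å.

What of the two sides of the reaction, once the molecules are apart? The reaction energy in electronic energy between the separate, relaxed molecules of the two sides at ωB97M-V/def2-TZVP//B3LYP-D3(BJ)/def2-SVP in the gas phase on the Z-alkene path, 3.7 kcal/mol, is lower than that on the E-alkene path, 5.0 kcal/mol.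

One check remains, on the method that supplied the geometries. The barrier in electronic energy above the reactant at its lowest located minimum at B3LYP-D3(BJ)/def2-SVP in the gas phase on the E-alkene path, 44.8 kcal/mol, is higher than that on the Z-alkene path, 37.2 kcal/mol.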